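`CO[C:4]([O:8][C@@H:6](C1CC1)[CH:7]=[CH2:3])=[CH2:1]`

A: Six atoms make up the ring in which the bonds change: C1, C4, O8, C6, C7 and C3. In `[CH2:3]=[CH:7][C@@H:6]([O:8][C:4](=[CH2:1])OC)C1CC1`, C1 is the methylene end of one double bond and C3 the methylene end of the other. C1-C3 forms and O8-C6 breaks. C4-O8 rises to a double bond, and C6-C7 rises to a double bond too, while C1-C4 and C3-C7 drop to single bonds.

B: And what separates the two members?

A: The group on C6: cyclopropyl in `[CH2:3]=[CH:7][C@@H:6]([O:8][C:4](=[CH2:1])OC)C1CC1`, 2-fluorophenyl in `[CH2:3]=[CH:7][C@H:6]([O:8][C:4](=[CH2:1])OC)c1ccccc1F`. Nothing else differs. C6 is itself a reacting atom, and the bond it gives up is O8-C6.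

B: Then what does that group do to the barrier? Does its effect stay at O8-C6, or does it reach the new bond C1-C3 as well?

A: Take the barrier to begin with. Energies are given in electronic energy at ωB97M-V/def2-TZVP//B3LYP-D3(BJ)/def2-SVP in the gas phase, unless something else is named, and a barrier is counted from the reactant at its lowest located minimum. For this pair, from the cyclopropyl member to the 2-fluorophenyl member the barrier in electronic energy above the reactant at its lowest located minimum at ωB97M-V/def2-TZVP//B3LYP-D3(BJ)/def2-SVP in the gas phase goes up by 2.2 kcal/mol, from 27.1 kcal/mol to 29.3 kcal/mol.

B: Now the transition states.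

A: In each member the six reacting atoms form a boat. Start at C6, where the group stands: O8-C6, then C1-C3. Charges are IAO charges and bond orders are Wiberg bond orders in the IAO basis, at B3LYP-D3(BJ)/def2-SVP.

B: Which of the two bonds has come further in each member?

A: At the transition state of the cyclopropyl member, C1-C3 is less advanced than O8-C6, and at the transition state of the 2-fluorophenyl member, O8-C6 is further along than C1-C3.

B: Where on the path do these saddle points stand?

A: The transition state is early in both members.

B: And the progress of each bond, and the charges on the reacting atoms, member by member?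

A: The two members are about the same in the share of its change in bond order that C1-C3 has made, the share of its change in bond order that O8-C6 has made, the charge on C1, the charge on O8, the charge on C6 and the charge on C3, all at the transition state.

B: Where does the step end?

A: In `CO[C:4](=[O:8])[CH2:1][CH2:3]/[CH:7]=[CH:6]\C1CC1` and `CO[C:4](=[O:8])[CH2:1][CH2:3]/[CH:7]=[CH:6]\c1ccccc1F`, each with an ester group and a new carbon chain through C1-C3. The reaction energy in electronic energy between the separate, relaxed molecules of the two sides at ωB97M-V/def2-TZVP//B3LYP-D3(BJ)/def2-SVP in the gas phase for the cyclopropyl member, -36.5 kcal/mol, and that for the 2-fluorophenyl member, -37.2 kcal/mol, are about the same.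

B: And the barriers from the method used for the geometries?

A: There, the barrier in electronic energy above the reactant at its lowest located minimum at B3LYP-D3(BJ)/def2-SVP in the gas phase for the cyclopropyl member, 21.4 kcal/mol, is lower than that for the 2-fluorophenyl member, 23.4 kcal/mol.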